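`C[B:9](C)[CH2:1][C:2](c1ccc(Cl)cc1)=[O:6]`

Two bonds, B9-O6 and B9-C1, are the ones to reckon with in this reaction: `C[B:9](C)[CH2:1][C:2](c1ccc(Cl)cc1)=[O:6]>>C[B:9](C)[O:6][C:2](c1ccc(Cl)cc1)=[CH2:1]`. The step drawn here, read from left to right, is a 1,3-shift of boron from carbon to oxygen in an alpha-boryl ketone. What do you have on the left? A ketone: C2 is the carbonyl carbon, doubly bonded to O6, and it carries a phenyl ring with a chlorine para to C2. Its other neighbour is C1, a methylene carbon with two hydrogens, and C1 is bonded to B9. What does boron hold on this side? Two methyl groups and C1, three partners in all, and you find no formal charge on any atom. Now look at the right. This molecule is an alkene with a methylene end, C1, doubly bonded to C2. C2 bears the aryl ring and O6, and O6 links C2 to B9, whose other two partners are methyl groups. O6 had one neighbour on the left; here it has two. Which bond is new on the product side? B9-O6 forms. Which is gone? B9-C1 breaks, as boron passes from C1 to O6. Between the carbons, C1-C2 rises to a double bond, and C2-O6 drops to a single bond. Electronic energies in the gas phase are used throughout; both levels are run on one set of geometries, from B3LYP-D3(BJ)/def2-SVP; by reaction energy is meant the difference between the reactant and the product, each at its lowest located minimum. From M06-2X/def2-TZVP to ωB97M-V/def2-TZVP this step's reaction energy goes from -18.4 kcal/mol to -15.7 kcal/mol, a shift of +2.7 kcal/mol. Within the class, over 68 counted steps, the same change of level shifts the reaction energy by +2.8 kcal/mol in the median, by +2.5 kcal/mol to +3.6 kcal/mol in eight of ten; this step is among those counted and lies inside that span. With a further step of this class in hand, the class's rule gives its reaction energy at ωB97M-V/def2-TZVP as the one at M06-2X/def2-TZVP plus 2.8 kcal/mol, give or take 0.8 kcal/mol, as far as that span reaches from the median; that margin is on the change of level alone. For this step the rule yields -18.4 kcal/mol plus 2.8 kcal/mol, that is -15.6 kcal/mol, where ωB97M-V/def2-TZVP gives -15.7 kcal/mol; the difference, 0.1 kcal/mol, is inside the margin.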